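`N#C[C:3]1(C#N)[CH2:7][N:9]1c1ccc(-c2cccnc2)cc1`

Start with the three-membered ring, because everything that happens here happens in it. Its atoms are C3, C7 and N9. C3 is a fully substituted carbon: it holds two cyano groups, has no hydrogen, and is tied into the ring by its other two bonds. C7 is a methylene, the one ring atom with hydrogens on it. N9 carries an aryl group, a phenyl ring that bears a pyridine ring at the position opposite the nitrogen. That pyridine ring is joined through a carbon one atom away from its own ring nitrogen. So this is an aziridine with both cyano groups on one ring carbon and an unsubstituted methylene as the other.

The step as drawn is `N#C[C:3]1(C#N)[CH2:7][N:9]1c1ccc(-c2cccnc2)cc1>>N#C[C-:3](C#N)[N+:9](c1ccc(-c2cccnc2)cc1)=[CH2:7]`.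

Read it from left to right. C3-C7 breaks, and the ring opens to a chain of three atoms with the nitrogen in the middle. The nitrogen stays singly bonded to the dicyano carbon. N9-C7 rises to a double bond, and C7 keeps its two hydrogens as a methylene end. The drawing carries a formal plus charge on N9 and a formal minus charge on C3, which still holds both cyano groups. The bookkeeping is simple: the pair from the broken bond stays on C3, and the lone pair of N9 goes into the new double bond. The product is an azomethine ylide, neutral overall, with the two opposite formal charges on neighbouring atoms. The phenyl ring, the pyridine ring and the cyano groups are drawn the same on both sides, and one molecule goes in and one comes out.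

How high is the pass between these two structures?

Each number in a solvent rests on single points at the gas-phase geometries, in electronic energy at B3LYP-D3(BJ)/def2-SVP, and is set against the gas phase; the barrier is counted from the minimum at the reactant end of the path; up to 0.5 kcal/mol counts as about the same.

The calculation finds a barrier of 24.5 kcal/mol in the gas phase for this ring opening.

The conductor-like model lowers the barrier by 2.1 kcal/mol in acetonitrile and lowers it by 1.0 kcal/mol in toluene.

SMD lowers the barrier by 2.0 kcal/mol in acetonitrile and lowers it by 1.3 kcal/mol in toluene.

The conductor-like model and SMD lie within 0.5 kcal/mol of each other in the barrier, for each solvent.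

By charge is meant the IAO charge.

The labelled atoms are C3, the carbon with the two cyano groups, C7, the methylene carbon, and N9, the nitrogen with the aryl group; at them C3-C7 breaks and N9-C7 rises to a double bond.

The labelled atoms bear 0.15 e less charge, whatever its sign, at the transition state than at the reactant end of the path.

In every 100 steps computed alike whose labelled atoms bear over 0.10 e less charge, signs aside, at the transition state, acetonitrile in the conductor-like model lowers the barrier in 31, raises it in 34 and leaves it about the same in 35: this step belongs to the 31 with the lower barrier; in SMD acetonitrile lowers this step's barrier. On the same geometries the more reliable ωB97M-V/def2-TZVP gives this step a gas-phase barrier of 32.6 kcal/mol.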